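Student: In this rearrangement a methyl group moves from nitrogen to carbon. How does it travel, and how high is the hill?

Tutor: Start with what the drawing shows. The reactant is `N[N@H+:7](/[N:4]=[CH:3]\[CH2-:6])[CH3:8]`. N7 carries a formal positive charge and four partners: an amino group, one hydrogen, the methyl carbon C8 and the imine nitrogen N4. N4 is doubly bonded to C3, and C3 bears the methylene carbon C6, which holds the formal negative charge. The two charged atoms, N7 and C6, are thus separated by N4 and C3. The product is `N[NH:7]/[N:4]=[CH:3]\[CH2:6][CH3:8]`. There the methyl carbon C8 sits on C6, both formal charges are gone, and N7 keeps its hydrogen, its amino group and its link to N4.

From these two drawings the bookkeeping is short. C8-N7 breaks, and C6-C8 forms. The chain from N7 over N4 and C3 to C6 stays connected throughout, so the methyl group passes from one end of that chain to the other.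

That leaves several questions open. Where do the atoms stand near the beginning of the stretch in which the bonds change, and where near its close? Does the methyl group let go of nitrogen while it takes hold of carbon, or does one event run in front of the other? Where on the way does the top of the hill lie, and how high is it?

Two conventions are needed. On the bonding side, by bond order is meant the Wiberg bond order in the IAO basis, by charge the IAO charge. On the energy side, energies are given in electronic energy at B3LYP-D3(BJ)/def2-SVP in the gas phase, unless something else is named, and a barrier is counted from the minimum at the reactant end of the path.

Now walk the path from the reactant end, and keep your eye on the methyl carbon and its two possible partners. 3% into the stretch of the path in which the bonds change, the electronic energy at B3LYP-D3(BJ)/def2-SVP in the gas phase stands at 12.9 kcal/mol above the minimum at the reactant end of the path; C6-C8 is 2.85 Å long (bond order 0.04), C8-N7 is 1.66 Å long (0.85).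

Next, look for the top of the hill, watching the same two contacts. In the calculation the transition state comes at 48% of the stretch of the path in which the bonds change, and judged by how far the bond changes have come, the transition state is central. The height of the hill is a barrier in electronic energy above the minimum at the reactant end of the path at B3LYP-D3(BJ)/def2-SVP in the gas phase that comes to 35.5 kcal/mol. A second energy evaluation on the same geometries yields a barrier in electronic energy above the minimum at the reactant end of the path at ωB97M-V/def2-TZVP//B3LYP-D3(BJ)/def2-SVP in the gas phase that comes to 43.5 kcal/mol.

Which of the two contacts has come further at that top? Here C8-N7 is further along than C6-C8 at the transition state.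

You can ask the same thing of the whole journey by finding the place where each bond reaches its midpoint. For the bond to nitrogen, C8-N7 is half changed at 39% of the stretch of the path in which the bonds change. For the bond to carbon, C6-C8 is half changed at 57% of that stretch. As for the sequence, along the path C6-C8 lags behind C8-N7.

Does the methyl group pause anywhere between its two partners? By the computed profile, the path runs in one stage.

Finally go to the product end and look once again at C8 between C6 and N7. 98% into the stretch of the path in which the bonds change, the electronic energy at B3LYP-D3(BJ)/def2-SVP in the gas phase stands at 3.3 kcal/mol below the minimum at the reactant end of the path; C6-C8 is 1.86 Å long (bond order 0.94), C8-N7 is 2.47 Å long (0.04).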